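How high is the barrier of the step `C[C:7]#[N+:5][CH-:9]/[C:6](C)=[N:3]/c1cccc([N+](=O)[O-])c1>>C[c:7]1[n:5][cH:9][c:6](C)[n:3]1-c1cccc([N+](=O)[O-])c1`, and which numbers can stand for that one saddle point?

Read from the drawing, C7 carries a methyl group and a triple bond to N5, which bears the positive charge. C9, next to N5, carries one hydrogen and the negative charge. C6, next to C9, carries the second methyl group and a double bond to N3. N3 carries a phenyl ring with a nitro group in the meta position. C7-N3 forms, and the open chain closes. The drawn product holds a five-membered ring.

As drawn, from left to right, this step is a ring closure of a C-imidoyl nitrile ylide to an imidazole.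

How high is the saddle point between these two ends? How far does that figure move from one kind of energy to the next?

What follows is electronic energy at ωB97M-V/def2-TZVP on geometries from B3LYP-D3(BJ)/def2-SVP in the gas phase wherever nothing else is named, with each barrier counted from the minimum at the reactant end of the path. The calculation finds for the closure a barrier in electronic energy above the minimum at the reactant end of the path at ωB97M-V/def2-TZVP//B3LYP-D3(BJ)/def2-SVP in the gas phase that comes to 1.1 kcal/mol. With the zero-point term included, the closure has a barrier in electronic energy with zero-point energy above the minimum at the reactant end of the path at ωB97M-V/def2-TZVP//B3LYP-D3(BJ)/def2-SVP in the gas phase that comes to 0.9 kcal/mol. Enthalpy is the next kind, and the step has a barrier in enthalpy above the minimum at the reactant end of the path at ωB97M-V/def2-TZVP//B3LYP-D3(BJ)/def2-SVP in the gas phase that comes to 0.4 kcal/mol.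

The free energy of activation is the difference in Gibbs free energy between the transition state and the reactant, the quantity that enters the rate constant. In the calculation, the closure then has a barrier in free energy (harmonic, 1 atm) above the minimum at the reactant end of the path at ωB97M-V/def2-TZVP//B3LYP-D3(BJ)/def2-SVP in the gas phase that comes to 2.1 kcal/mol. As a shift, going from electronic energy to free energy (harmonic, 1 atm) at B3LYP-D3(BJ)/def2-SVP in the gas phase moves the barrier, counted from the minimum at the reactant end of the path, by 1.0 kcal/mol, which counts as about the same. The treatment of the low modes comes next, and the step has a barrier in free energy (low modes after Grimme, 1 atm) above the minimum at the reactant end of the path at ωB97M-V/def2-TZVP//B3LYP-D3(BJ)/def2-SVP in the gas phase that comes to 1.6 kcal/mol. The standard state comes next, and the harmonic treatment has a barrier in free energy (harmonic, 1 M) above the minimum at the reactant end of the path at ωB97M-V/def2-TZVP//B3LYP-D3(BJ)/def2-SVP in the gas phase that comes to 2.1 kcal/mol. With that standard state and the Grimme treatment, the step has a barrier in free energy (low modes after Grimme, 1 M) above the minimum at the reactant end of the path at ωB97M-V/def2-TZVP//B3LYP-D3(BJ)/def2-SVP in the gas phase that comes to 1.6 kcal/mol.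

The step reaches a -54.2 kcal/mol reaction energy in electronic energy between the minima at the two ends of the path at B3LYP-D3(BJ)/def2-SVP in the gas phase. The closure shows a -61.5 kcal/mol reaction energy in electronic energy between the minima at the two ends of the path at ωB97M-V/def2-TZVP//B3LYP-D3(BJ)/def2-SVP in the gas phase.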